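Notes to self on the ene-type step between a ketenimine and a nitrile. What the forecaster could see: the two drawn reactants, the drawn product, the list of bonds that change, the method and the medium. What it could not see: any geometry, any energy, any bond order from the calculation.

The structures come before anything else. The reaction is `C[C:1]#[N:2].C[C:5](=[C:9]=N)[CH3:4]>>[H]/N=[C:9](\[C:1](C)=[N:2]/[H])[C:5](C)=[CH2:4]`, and partner A is `C[C:5]([CH3:4])=[C:9]=N`, which bears C4, C5, H4 and C9, and partner B is `C[C:1]#[N:2]`, which bears C1 and N2. Reading the drawing: C9-C1 forms and H4-N2 forms, while C4-H4 breaks. C5-C9 drops to a single bond, C4-C5 rises to a double bond, and the triple bond of the cyano group ends as a double bond in the product. The reacting atoms form a ring of six atoms at the saddle point. The product `[H]/N=C(C)\C(=N/[H])C(=C)C` carries two imine groups on neighbouring carbons and an isopropenyl group.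

Now the forecast, retold briefly. The forecaster reasoned that C9 would be willing to attack C1 (probably a mistake, as C9 is the ketenimine's central carbon, normally its electrophilic site), since it pictured C1 as carrying partial positive charge. It thought the carbon-carbon bond should therefore be electronically sensible. The forecaster judged the hydrogen shift to be the costly part, because it thought the methyl group ordinary and the cyano nitrogen only weakly basic. It also argued that the strong triple bond would make the cyano compound a poor partner for a cyclic hydrogen transfer. The methyl groups on C5 were expected to help somewhat. From all this the forecaster concluded that the barrier should be high yet reachable. For the geometry, the forecaster expected the new carbon-carbon bond to be partway made, and it pictured H4 between C4 and N2. Neither process was expected to run away from the other, and the forecaster placed the saddle point accordingly in the middle of the path.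

On to the computed geometry, beginning with the carbon-carbon contact. The optimised saddle point has C9-C1 at 1.98 Å at the transition state, against C9-C1 at 1.51 Å at the product end of the path. The blind forecast of 2.10 Å for C9-C1 at the transition state is 0.12 Å longer than the calculated value and counts as a hit. The hydrogen is next: the same structure shows H4-N2 at 1.44 Å and C4-H4 at 1.26 Å. For the nitrogen side of that transfer, the forecast of 1.35 Å for H4-N2 is 0.09 Å shorter than the calculated value and counts as a hit.

How much of each bond is there at that point? A convention is needed for this: the charges are IAO charges and the bond orders are of Wiberg's kind, in the IAO basis, at B3LYP-D3(BJ)/def2-SVP. With it, C9-C1 has covered 47% of the way to its product bond order at the transition state, and H4-N2 has covered 37% of the way to its product bond order. For the bond that is given up, C4-H4 has covered 41% of the way to its product bond order. As a single figure, on average the three forming and breaking bonds stand at 42% of their change in bond order. On where the saddle point sits, the blind forecast that the transition state would be central holds: this is a central transition state.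

A note on the course of the path: the path runs in one stage, and along the path C9-C1 and C4-H4 change together.

Finally the energies, with their convention stated once: unless something else is named, an energy here is an electronic energy at ωB97M-V/def2-TZVP on geometries from B3LYP-D3(BJ)/def2-SVP in the gas phase, and a barrier is counted from the complex of the two partners. The two ends of the path are linked by a reaction energy in electronic energy between the minima at the two ends of the path at ωB97M-V/def2-TZVP//B3LYP-D3(BJ)/def2-SVP in the gas phase that comes to -10.6 kcal/mol. The climb itself comes out as a 44.1 kcal/mol barrier in electronic energy above the complex of the two partners at ωB97M-V/def2-TZVP//B3LYP-D3(BJ)/def2-SVP in the gas phase. The blind forecast of 37.0 kcal/mol for the barrier in electronic energy above the complex of the two partners at ωB97M-V/def2-TZVP//B3LYP-D3(BJ)/def2-SVP in the gas phase lies 7.1 kcal/mol under the calculated value.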